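The bonds to be made and broken are read from the drawn reaction `COC(=O)[C:3]1=[C:6](c2ccc(C#N)cc2)[CH2:1][S:2](=O)(=O)[CH2:7]1>>COC(=O)[C:3]([C:6](c1ccc(C#N)cc1)=[CH2:1])=[CH2:7].O=[S:2]=O`. As drawn, from left to right, this step is a cheletropic loss of sulfur dioxide from a 3-sulfolene to a diene. C1-S2 breaks and C7-S2 breaks, and these are the two bonds that bind S2 in the ring. As drawn, no two atoms that are unconnected in the reactant become bonded. The reactant `COC(=O)[C:3]1=[C:6](c2ccc(C#N)cc2)[CH2:1][S:2](=O)(=O)[CH2:7]1` is a five-membered ring of four carbons and one sulfur, running through C3, C6, C1, S2 and C7. S2 carries two oxygen atoms, each drawn with a double bond. C1 and C7 are methylene carbons, and beyond their ring bonds they carry hydrogen atoms alone. C3 and C6 carry no hydrogen and share the double bond of the ring. C3 bears a methyl ester group, attached through the carbonyl carbon of the ester. C6 bears a phenyl ring with a cyano group in the para position. Among the carbon-carbon bonds, C1-C6 rises to a double bond, C3-C7 rises to a double bond and C6-C3 drops to a single bond. The product side has two separate molecules, and both are neutral as drawn, like the reactant. One is the open-chain diene `[CH2:7]=[C:3]([C:6](=[CH2:1])c1ccc(C#N)cc1)C(=O)OC`, in which C1 and C7 are the terminal methylene carbons and C3 and C6 are the inner carbons. The other is sulfur dioxide `O=[S:2]=O`, a molecule of three atoms in which S2 is bonded to its two oxygen atoms alone. The two levels differ in how the energy is computed, not in the structures: the geometries are those of B3LYP-D3(BJ)/def2-SVP; a reaction energy is the difference between the separate, relaxed molecules of the two sides; electronic energies in the gas phase are used throughout. For this step the calculation gives a reaction energy of 7.9 kcal/mol at B3LYP-D3(BJ)/def2-SVP and of 13.1 kcal/mol at B3LYP-D3(BJ)/def2-TZVP; that is a shift of +5.2 kcal/mol. For this class (493 counted steps), shifts run from +2.3 kcal/mol to +5.6 kcal/mol in eight cases of ten, with a median of +4.1 kcal/mol; this step, one of those counted, lies inside that span. Given a further step of the class, the class's rule gives that step's reaction energy at B3LYP-D3(BJ)/def2-TZVP as the one at B3LYP-D3(BJ)/def2-SVP plus 4.1 kcal/mol, give or take 1.8 kcal/mol (how far that span reaches from its median); the margin is on the shift between the two levels alone, not on how accurate either level is. Applied to this step, the rule turns 7.9 kcal/mol into 12.0 kcal/mol (plus 4.1 kcal/mol); the calculation at B3LYP-D3(BJ)/def2-TZVP has 13.1 kcal/mol; the two values lie 1.1 kcal/mol apart, inside the margin.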